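Where between reactant and product does the transition state of this step lie? I start from the drawing: `CC[C:1]#[N+:4][N-:7]C.CO[C:3](C)=[CH2:8]>>CC[C:1]1=[N:4][N:7](C)[CH2:8][C@:3]1(C)OC`. The step drawn here, read from left to right, is a 1,3-dipolar cycloaddition of a nitrile imine to an alkene. Partner A is `CC[C:1]#[N+:4][N-:7]C`, which bears C1, N4 and N7, and partner B is `[CH2:8]=[C:3](C)OC`, which bears C3 and C8.

I read partner A along its chain. C1 carries an ethyl group and is drawn triple-bonded to N4. N4 bears the formal positive charge. N7 bears the formal negative charge and a methyl group. Now partner B. C3 carries a methoxy group and a methyl group. C8 is a methylene end, double-bonded to C3.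

Two bonds must form: C1-C3 and N7-C8. The product holds a five-membered ring of C1, N4, N7, C8 and C3. C3-C8 drops to a single bond. C1-N4 is drawn triple on the left and double on the right. That gives me my questions. How long are the new bonds at the transition state? Do they come along evenly? Which partner gives electrons? What does the shape cost?

I take the lengths now. The optimised transition state has lengths of 2.26 Å for C1-C3 and 2.37 Å for N7-C8 at the transition state. For scale, I set beside them C1-C3 at 1.53 Å at the product end of the path and N7-C8 at 1.46 Å.

Lengths alone leave the bonding open, and I need a measure for it. Bond orders are Wiberg bond orders in the IAO basis and charges are IAO charges, at B3LYP-D3(BJ)/def2-SVP. The bond order of C1-C3 at the transition state, 0.27, and that of N7-C8, 0.26, are about the same. On average the two forming bonds stand at 27% of their change in bond order at the transition state. Among the bonds already there, the saddle point has a C1-N4 bond order of 2.04, a C3-C8 bond order of 1.55 and an N4-N7 bond order of 1.41. That settles my opening question: this is an early transition state. Along the path the bonds change in one stage.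

Next, the electrons. Which orbital pairing lies closer? The gap from the HOMO of partner B to the LUMO of partner A at B3LYP-D3(BJ)/def2-SVP, 5.9 eV, is smaller than the gap from the HOMO of partner A to the LUMO of partner B at B3LYP-D3(BJ)/def2-SVP, 6.7 eV. And the charge itself? At the saddle point I find a net charge of 0.01 e on partner A at the transition state and a net charge of -0.01 e on partner B at the transition state.

Now the energies. The setting, unless another is named: electronic energy, ωB97X-D/def2-TZVP//B3LYP-D3(BJ)/def2-SVP, the gas phase, with a barrier measured from the complex of the two partners. What does it cost to bend each partner into shape, and what comes back from their contact? The 14.3 kcal/mol of electronic energy to distort partner A, the 7.1 kcal/mol of electronic energy to distort partner B and the electronic interaction energy of -14.2 kcal/mol between them add up to the barrier of 7.2 kcal/mol in electronic energy above the separated molecules at B3LYP-D3(BJ)/def2-SVP in the gas phase.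

How high is the barrier in the main setting? The calculation arrives at an 18.2 kcal/mol barrier in electronic energy above the complex of the two partners at ωB97X-D/def2-TZVP//B3LYP-D3(BJ)/def2-SVP in the gas phase. Where does the step end? I close the ring with a reaction energy of -57.0 kcal/mol in electronic energy between the minima at the two ends of the path at ωB97X-D/def2-TZVP//B3LYP-D3(BJ)/def2-SVP in the gas phase.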